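How far, and which way, is the barrier of this step corrected, and what margin belongs on a further step of its class? In `CC[N+:7](=[CH2:5])[O-:9].C[N:6]=[CH2:3]>>CC[N:7]1[CH2:5][N:6](C)[CH2:3][O:9]1`, an ethyl group sits on N7 of the nitrone, and N7 also bears the methylene carbon C5 and the oxygen O9; a methyl group sits on N6 of the imine, and the methylene carbon C3 is its partner across the double bond. As drawn, from left to right, this step is a 1,3-dipolar cycloaddition of a nitrone to an imine. N7 carries the formal positive charge of the nitrone and O9 the formal negative charge, with a double bond between N7 and C5. Two bonds form: C5-N6 forms between the nitrone's carbon and the imine's nitrogen, and O9-C3 forms between the nitrone's oxygen and the imine's carbon. C5-N7 drops to a single bond, and N6-C3 drops to a single bond. At the saddle point the reacting atoms form a ring of five atoms, and the shape is endo. The product has a new five-membered ring with no formal charge on N7 or O9, and N6 now bears three single bonds. The two barriers are taken from the separated molecules; one level serves throughout, B3LYP-D3(BJ)/def2-SVP, for geometries and harmonic frequencies too; free energies are for ideal gases at 1 atm each, 298.15 K; in this class two molecules meet at the saddle point. The Gibbs free energy of activation is the electronic barrier plus the changes in zero-point energy and thermal enthalpy, plus the entropy term, which is minus the temperature times the change in entropy. +14.6 kcal/mol: that is the correction of this step, whose barrier is 5.7 kcal/mol in electronic energy and 20.3 kcal/mol in free energy. By itself the entropy term is +13.4 kcal/mol: two molecules that moved freely are one unit at the saddle point, and that motion is now vibration. Among 64 steps of this class the correction runs from +14.4 kcal/mol to +15.8 kcal/mol in four cases of five, with +15.0 kcal/mol as its median; the step told here lies inside that range. With only the electronic barrier of a further step in hand: add 15.0 kcal/mol, keep 0.8 kcal/mol as margin; at least four of five counted steps lay inside. Applied here the rule yields 20.7 kcal/mol, the calculation 20.3 kcal/mol; that leaves 0.4 kcal/mol, which is inside the margin.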